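`FC(F)(F)O[CH2:7][C:4]([CH:2]=[N+:8]=[N-:6])=[O:1]`

C7-C2 to be made, C7-C4 and C2-N8 to be broken: those are the bonds to follow through `FC(F)(F)O[CH2:7][C:4]([CH:2]=[N+:8]=[N-:6])=[O:1]>>[N:6]#[N:8].FC(F)(F)O[CH2:7][CH:2]=[C:4]=[O:1]`. The step drawn here, read from left to right, is a Wolff rearrangement.

What is the reactant? Read `[N-:6]=[N+:8]=[CH:2][C:4](=[O:1])[CH2:7]OC(F)(F)F` from the left: you meet a diazo group, then a carbonyl group, then a methylene group carrying an ether oxygen. Now put the labels on it. N6 is the terminal nitrogen, with a formal negative charge, and N8, with a formal positive charge, stands between N6 and C2. C2 carries one hydrogen and is bonded to N8 and to C4. C4 is the carbonyl carbon: it bears O1 and has C2 and C7 as its two carbon neighbours. C7 is a methylene carbon, and besides its two hydrogens and C4 it bears the oxygen of the trifluoromethoxy group. That group is a spectator: none of its bonds stands among those that change. Is there a ring anywhere? No: both the reactant and the organic product are open chains.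

How many molecules come out? Two, `[N:6]#[N:8]` and `[O:1]=[C:4]=[CH:2][CH2:7]OC(F)(F)F`. Where does the methylene carbon go? C7-C4 breaks and C7-C2 forms, so C7, with its trifluoromethoxy group, now stands on C2. C2-N8 breaks, and N8 and N6 leave as dinitrogen, in which N8-N6 rises to a triple bond. C4-C2 rises to a double bond. C2 now bears its hydrogen, C7 and C4, while C4 bears C2 and O1, and the new organic molecule is a ketene with no formal charges.

On geometries from B3LYP-D3(BJ)/def2-SVP throughout: electronic energies in the gas phase, with barriers from the reactant at its lowest located minimum. This step's barrier is 44.5 kcal/mol at M06-2X/def2-TZVP and 40.5 kcal/mol at ωB97M-V/def2-TZVP: it moves by -4.0 kcal/mol. Of its class 97 steps are computed alike: for them that move has a median of -4.0 kcal/mol, and eight of ten lie between -4.3 kcal/mol and -3.7 kcal/mol: this step lies inside that span. A next step of this class computed alike: its barrier at M06-2X/def2-TZVP plus the class's median, give or take 0.3 kcal/mol, is what to expect at ωB97M-V/def2-TZVP: it held in eight of ten or more of these steps. On this step itself 44.5 kcal/mol with the median added gives 40.5 kcal/mol, 0.0 kcal/mol from the 40.5 kcal/mol at ωB97M-V/def2-TZVP: within that allowance.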